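Let us begin with what we can draw. We have two six-membered rings, `CCOC(=O)[C:8]1=[CH:7][CH2:4][N:1]=[N:5][C@H:9]1C` for the ethoxycarbonyl member and `CCC(=O)[C:8]1=[CH:7][CH2:4][N:1]=[N:5][C@@H:9]1C` for the propanoyl member. Each ring holds a double bond between N1 and N5 and a double bond between C7 and C8. C4 is a methylene carbon bonded to N1, while C9 carries a methyl group and is bonded to N5. C8 carries the group that varies: an ester group in the ethoxycarbonyl member, a ketone group in the propanoyl member.

We can read the change off the product side as well. C4-N1 and C9-N5 break and dinitrogen leaves. C4-C7 and C8-C9 each rise to a double bond, N1-N5 rises to a triple bond, and C7-C8 drops to a single bond. The varied group therefore stands on neither breaking bond, on a carbon beside C9.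

What would such a group do? The forecaster reasoned that it could act only through conjugation, with the alkene in the reactant and with the diene in the transition state. The forecaster judged that a ketone carbonyl would be a somewhat stronger acceptor than an ester carbonyl, because the alkoxy oxygen should feed electron density into its own carbonyl. It expected the ketone to stabilise the diene-like transition state a little more than the alkene of the reactant. The forecaster argued that the same conjugation would already be present in the reactant, and that the difference should stay small. The forecaster concluded that the two barriers would be the same, with the propanoyl member marginally on the lower side.

For all the energies we now write up, the level is ωB97M-V/def2-TZVP//B3LYP-D3(BJ)/def2-SVP in the gas phase and the energies are given in electronic energy, unless something else is named; a barrier is counted from the reactant at its lowest located minimum. The blind forecast that the two barriers would come out about the same does not hold: the barrier in electronic energy above the reactant at its lowest located minimum at ωB97M-V/def2-TZVP//B3LYP-D3(BJ)/def2-SVP in the gas phase for the propanoyl member, 14.4 kcal/mol, is higher than that for the ethoxycarbonyl member, 12.5 kcal/mol. On the size of the gap, the blind forecast of 0.5 kcal/mol for the gap between the two barriers in electronic energy above the reactant at its lowest located minimum at ωB97M-V/def2-TZVP//B3LYP-D3(BJ)/def2-SVP in the gas phase came out 1.4 kcal/mol too small. Going from the propanoyl member to the ethoxycarbonyl member, the barrier in electronic energy above the reactant at its lowest located minimum at ωB97M-V/def2-TZVP//B3LYP-D3(BJ)/def2-SVP in the gas phase of the ethoxycarbonyl member lies 1.9 kcal/mol below that of the propanoyl member.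

Now we turn to the two saddle points and the breaking bonds. C9-N5 starts at the carbon beside C8, and C4-N1 starts at the carbon beside C7. Charges are IAO charges and bond orders are Wiberg bond orders in the IAO basis, at B3LYP-D3(BJ)/def2-SVP. Setting the two members side by side, the two members are about the same in the mean share of their change in bond order that the two breaking bonds have made, the charge on C4, the charge on C9, the charge on N5, the charge on N1 and the synchronicity, all at the transition state. As for the position along the path, the transition state is early in both members. Where does the step end? The reaction energy in electronic energy between the separate, relaxed molecules of the two sides at ωB97M-V/def2-TZVP//B3LYP-D3(BJ)/def2-SVP in the gas phase for the propanoyl member, -32.3 kcal/mol, and that for the ethoxycarbonyl member, -32.0 kcal/mol, are about the same. We close on the barriers from the method that gave the geometries, where the barrier in electronic energy above the reactant at its lowest located minimum at B3LYP-D3(BJ)/def2-SVP in the gas phase for the propanoyl member, 11.6 kcal/mol, is higher than that for the ethoxycarbonyl member, 9.5 kcal/mol.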